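How far along its path does the saddle point lie when `Cl[C:1][CH2:8]c1cccnc1>>Cl/[CH:1]=[CH:8]/c1cccnc1` runs from left to right?

Let us take the bonds one at a time. H8-C1 forms. H8-C8 breaks. C8-C1 rises to a double bond. Those three bonds are the whole of the change, and every other bond in the drawing stands unchanged on both sides.

As drawn, from left to right, this step is a 1,2-shift of hydrogen in a singlet carbene.

Now read the left-hand structure slowly: `Cl[C:1][CH2:8]c1cccnc1`. C1 carries a chlorine atom and has one other neighbour, C8. That gives C1 two bonds as drawn and no hydrogen at all, and this atom is the carbene centre of the molecule. C8 is a saturated carbon with four neighbours: C1, H8, a second hydrogen, and a carbon of the ring. The ring is a pyridine ring with six members, five carbons and one nitrogen, and the carbon that holds C8 is separated from the nitrogen by a single ring carbon.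

Then take the right-hand structure: `Cl/[CH:1]=[CH:8]/c1cccnc1`. Here C1 is bonded to chlorine, to the former H8 and to C8. C8 is bonded to C1, to the second hydrogen and to the ring. Each of these two carbons has three neighbours, and the molecule is an alkene. The drawing puts the chlorine atom and the ring on opposite sides of the double bond.

What stands at the reacting atoms, then? Chlorine stands on C1, the atom that receives H8. The pyridine ring stands on C8, the atom that gives H8 up. The second hydrogen stays on C8 from one side of the arrow to the other. Neither the chlorine atom nor the ring appears among the bonds that change; both are carried along on their carbons.

C1 and C8 are bonded in both structures, so H8 travels between neighbouring atoms, and no ring of the drawn molecules opens or closes. H8 is the one atom that exchanges a neighbour. How far have H8-C1 and H8-C8 come at the saddle point?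

A bond's progress is the share made of its change in Wiberg bond order from end to end of the path; the energies, electronic, in the gas phase, at B3LYP-D3(BJ)/def2-SVP, count from the minimum at the reactant end of the path. The step has a barrier of 8.2 kcal/mol and a reaction energy of -64.6 kcal/mol. At the saddle point H8-C1 measures 1.34 Å (bond order 0.42) and H8-C8 measures 1.29 Å (bond order 0.48). At the saddle point the two forming and breaking bonds have come 43% of their way on the mean; its class, 74 steps computed alike, has a median of 48%, with eight of ten from 38% to 52%: this step lies inside that span. Halved at the median of their reaction energies, -53.6 kcal/mol, these steps show a median of 44% at the saddle points of the more downhill half and of 51% in the other half: in this class the bonds have come less far at the saddle points of the more downhill steps; this step is of the more downhill half. Three classes, computed alike and ordered by their median reaction energies, each with that median and, behind it, the median of how far the bonds have come at its saddle points: this step's class, 74 steps: -53.6 kcal/mol, 48%; a [2+2] cycloaddition of a ketene with an alkene to a cyclobutanone, 53 steps: -28.4 kcal/mol, 41%; a retro-hetero-Diels-Alder loss of sulfur dioxide from a sultine to a diene, 63 steps: +7.4 kcal/mol, 56%. Within 10 points of the median of this step's class: there lie eight of ten or more of its steps, and so much a next step of the class has to allow for; less far the more downhill that next step is.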